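`S=C(Sc1c(-c2ccc(Br)cc2)[nH]c2ccccc12)[N:7]1[CH2:1][C@@H:6]([OH:3])[CH2:2][CH2:5][CH2:4]1`

A: The ring C6-C1-N7-C4-C5-C2 is the part that moves in this molecule: `S=C(Sc1c(-c2ccc(Br)cc2)[nH]c2ccccc12)[N:7]1[CH2:1][C@@H:6]([OH:3])[CH2:2][CH2:5][CH2:4]1`

B: Start at N7, the only nitrogen in that ring. It carries the carbon of a dithiocarbamate group, with a sulfur double-bonded to that carbon and a second sulfur joining it to an indole.

A: And the far end of the chain?

B: The indole bears that sulfur on the carbon beside the one holding a bromophenyl ring, with the bromine opposite the attachment point. The indole nitrogen keeps its hydrogen. All of this hangs from N7, outside the moving ring.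

A: What sits on the ring itself?

B: Hydroxyl oxygen O3 sits on C6, the stereocentre. C1 is the methylene group linking C6 to N7, and C4, C5 and C2 are plain methylene groups.

A: Where do the structures for this motion come from?

B: Coordinates and energies were computed with the neural network potential OrbMol v2.

A: What does the ring do?

B: The step is a piperidine ring passing out of its chair.

A: The drawing leaves the starting shape open. Where does O3 sit at the start?

B: The chair is the one in which O3 on C6 is equatorial.

A: What lies at the far end of the step?

B: The two minima are a chair and a boat-like form.

A: How far does the calculation follow the ring?

B: The opposite chair lies beyond this step and was not calculated.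

A: What does N7, with its dithiocarbamate group, do along the way?

B: The sum of the three bond angles at N7 reads 360° at the transition state, against about 355° in the chair and about 360° in the boat-like form.

A: How deep is the ring's fold at each point?

B: The ring's puckering amplitude goes from 0.59 Å in the chair to 0.60 Å at the saddle point and to 0.75 Å in the boat-like form.

A: What was the model trained on?

B: The potential was fitted to ωB97M-V/def2-TZVPD.

A: Then how tall is the climb, and on what scale?

B: Values are gas-phase electronic energy, measured from the first minimum. The ring climbs a 7.1 kcal/mol barrier. The barrier comes from a single starting conformer.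

A: Where does it finish?

B: The step ends 3.1 kcal/mol above its start. The boat-like form faces a return barrier of 4.0 kcal/mol.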